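`COC[C:8]1=[CH:3][C:6](=O)[C@H:2]1[Si](C)(C)C>>COC/[C:8]([CH:3]=[C:6]=O)=[CH:2]/[Si](C)(C)C`

`C[Si](C)(C)[C@H:2]1[C:6](=O)[CH:3]=[C:8]1F>>C[Si](C)(C)/[CH:2]=[C:8](/F)[CH:3]=[C:6]=O`

Each of the two reactions drawn here, read from left to right, is an electrocyclic ring opening of a cyclobutenone to a vinylketene.

Same in the methoxymethyl member and the fluoro member: the skeleton and the silyl end. Each reactant is a four-membered carbon ring holding one ketone and one ring double bond, with a trimethylsilyl group on the ring's single stereocentre. Going round by labels: C6 carries the ketone oxygen, C3 carries a hydrogen and is double-bonded to C8, and C2 carries the trimethylsilyl group and a hydrogen and sits between C8 and C6. One bond breaks, C6-C2, and no bond forms between atoms that were apart. In the drawing, C3-C8 drops to a single bond, while C8-C2 and C6-C3 each rise to a double bond. The one thing changed is the group on C8: methoxymethyl in the methoxymethyl member, fluorine in the fluoro member. C8 is bonded to C2, so the group sits next to an end of the breaking bond. Products, both open chains: C6 keeps its oxygen and is now the ketene carbon, double-bonded to C3; C3 is singly bonded to C8; C8 keeps its group and is double-bonded to C2, which keeps the trimethylsilyl group.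

Two barriers that lie 1.0 kcal/mol or less apart count as too close to call; both members' barriers are counted from the reactant at its lowest located minimum; electronic energy and the gas phase hold for every barrier here; each structure is the one optimised at B3LYP-D3(BJ)/def2-SVP, whatever the level of its energy.

The barriers at B3LYP-D3(BJ)/def2-SVP are 21.7 kcal/mol for the methoxymethyl member and 18.2 kcal/mol for the fluoro member; the gap is 3.5 kcal/mol, and the lower barrier is the fluoro member's.

For the methoxymethyl member the barrier at ωB97M-V/def2-TZVP is 23.2 kcal/mol, for the fluoro member it is 20.7 kcal/mol: the two lie 2.5 kcal/mol apart, and the fluoro member has the lower barrier.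

With the change of level the methoxymethyl member's barrier moves by +1.5 kcal/mol and the fluoro member's by +2.5 kcal/mol; the gap between the two, counted as the fluoro member's barrier less the methoxymethyl member's, changes from -3.5 kcal/mol to -2.5 kcal/mol, by 1.0 kcal/mol.

Taking the counted pairs of the class together, 350 pairs of 307 reactions, the same change of level moves a barrier by 3.1 kcal/mol in the median and a pair's gap by 0.5 kcal/mol, sizes without sign; eight of ten gaps move by 0.9 kcal/mol or less; 237 of the pairs have a gap that is called at B3LYP-D3(BJ)/def2-SVP: at ωB97M-V/def2-TZVP the order is kept in 192 of these, turned round in none and too close to call in 45; this pair is among those counted.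

Turning to a further pair of the class, the gap at ωB97M-V/def2-TZVP is estimated as the gap at B3LYP-D3(BJ)/def2-SVP, plus or minus 0.9 kcal/mol in eight cases of ten; the barriers themselves move at least twice as far: 3.1 kcal/mol in the median against 0.5 kcal/mol; the 0.9 kcal/mol comes from the spread of the gaps' moves and holds nothing of the error of either level.

This pair's own move of the gap, 1.0 kcal/mol, lies beyond the 0.9 kcal/mol of eight in ten; and the order stands: the lower barrier is the fluoro member's at B3LYP-D3(BJ)/def2-SVP and at ωB97M-V/def2-TZVP.

How often such an estimate holds was counted on some computed cases of the class; for further cases it may hold less often.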